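The question: how does the group at the para position of the aryl ring bear on the barrier when an isopropyl aryl selenoxide loses propene?

Take the trifluoromethyl member, `C[C@@H:4]([CH3:9])[Se@@:2](c1ccc(C(F)(F)F)cc1)=[O:7]`. As drawn, Se2 carries three groups: the oxygen O7, the aryl ring, and the isopropyl group through its middle carbon C4. C4 bears a methyl group and a second methyl carbon, C9, and H9 is one of the hydrogens on C9. So O7 and H9 sit on the two ends of the chain Se2, C4, C9. The step as drawn is `C[C@@H:4]([CH3:9])[Se@@:2](c1ccc(C(F)(F)F)cc1)=[O:7]>>C[CH:4]=[CH2:9].FC(F)(F)c1ccc([Se:2][OH:7])cc1`. H9-O7 forms, H9-C9 breaks, C4-Se2 breaks, Se2-O7 drops to a single bond, and C9-C4 rises to a double bond. Two bonds break and one forms. One fragment is propene, `[CH2:9]=[CH:4]C`, with C4 as its middle carbon and C9 as its terminal methylene carbon. The other is the arylselenenic acid `[OH:7][Se:2]c1ccc(C(F)(F)F)cc1`, in which Se2 has two neighbours, the aryl carbon and O7, and O7 bears the former H9.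

The isopropyl group and O7 recur unchanged in all four members. The variation sits in one place: the ring carbon across the ring from the carbon bonded to Se2. None of the ring atoms stands among the bonds that change, so the varied group lies outside the reacting atoms. The members fall into two pairs as drawn. In one pair a halogen atom is bonded straight to the ring: the fluoro member `CC(C)[Se@](=O)c1ccc(F)cc1` and the chloro member `CC(C)[Se@@](=O)c1ccc(Cl)cc1`. In the other pair the group joins the ring through carbon: the trifluoromethyl member, whose carbon bears three fluorine atoms, and the methyl member `Cc1ccc([Se@@](=O)C(C)C)cc1`.

What would one expect from these structures alone? The forecaster reasoned that the alkyl half was identical throughout and that the para group alone could move the barrier. The forecaster pictured the selenium side taking up negative charge as C4-Se2 stretched. The forecaster reasoned that a group draining electron density from the selenium would make the selenium fragment a better leaving piece and would loosen C4-Se2. Withdrawing groups should then lower the barrier, and donating groups should raise it. The forecaster expected that the trifluoromethyl group would be the strongest withdrawer and would give the lowest barrier. The forecaster thought that chloro would come next, with a withdrawal opposed by weak donation. The forecaster judged that the withdrawal and the donation of fluoro would nearly cancel, and that this would leave it above chloro. The forecaster argued that methyl would push density toward the selenium and would have the highest barrier.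

How high is the step for each group? The level is ωB97M-V/def2-TZVP//B3LYP-D3(BJ)/def2-SVP in the gas phase and the energies are given in electronic energy, unless something else is named; a barrier is counted from the minimum at the reactant end of the path. The ranking of the members: the blind forecast that the barriers would rise in the order the trifluoromethyl member, the chloro member, the fluoro member and the methyl member stays open: the calculation does not settle it: in rising order of the barrier in electronic energy above the minimum at the reactant end of the path at ωB97M-V/def2-TZVP//B3LYP-D3(BJ)/def2-SVP in the gas phase: the trifluoromethyl member, 25.4 kcal/mol, and the chloro member, 25.8 kcal/mol, and the methyl member, 26.0 kcal/mol, and the fluoro member, 26.1 kcal/mol, about the same. Across the series the calculation has a range of 0.7 kcal/mol between the lowest and the highest value of the barrier in electronic energy above the minimum at the reactant end of the path at ωB97M-V/def2-TZVP//B3LYP-D3(BJ)/def2-SVP in the gas phase in the series.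

A second set of barriers stands beside these. It holds a 17.1 kcal/mol barrier in electronic energy above the minimum at the reactant end of the path at B3LYP-D3(BJ)/def2-SVP in the gas phase for the trifluoromethyl member and a 17.7 kcal/mol barrier in electronic energy above the minimum at the reactant end of the path at B3LYP-D3(BJ)/def2-SVP in the gas phase for the fluoro member. With them go a 17.5 kcal/mol barrier in electronic energy above the minimum at the reactant end of the path at B3LYP-D3(BJ)/def2-SVP in the gas phase for the chloro member and a 17.7 kcal/mol barrier in electronic energy above the minimum at the reactant end of the path at B3LYP-D3(BJ)/def2-SVP in the gas phase for the methyl member. That set has a range of 0.6 kcal/mol between the lowest and the highest value of the barrier in electronic energy above the minimum at the reactant end of the path at B3LYP-D3(BJ)/def2-SVP in the gas phase in the series.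

What does each member give for the reaction energy? One value to start from is a reaction energy of -2.6 kcal/mol in electronic energy between the minima at the two ends of the path at ωB97M-V/def2-TZVP//B3LYP-D3(BJ)/def2-SVP in the gas phase for the trifluoromethyl member. Next stands a reaction energy of -1.4 kcal/mol in electronic energy between the minima at the two ends of the path at ωB97M-V/def2-TZVP//B3LYP-D3(BJ)/def2-SVP in the gas phase for the fluoro member. Then come a reaction energy of -1.9 kcal/mol in electronic energy between the minima at the two ends of the path at ωB97M-V/def2-TZVP//B3LYP-D3(BJ)/def2-SVP in the gas phase for the chloro member and a reaction energy of -1.5 kcal/mol in electronic energy between the minima at the two ends of the path at ωB97M-V/def2-TZVP//B3LYP-D3(BJ)/def2-SVP in the gas phase for the methyl member.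

Now the transition state and the three bonds that form or break there. By bond order is meant the Wiberg bond order in the IAO basis, at B3LYP-D3(BJ)/def2-SVP. The transition state is central in all four members.

What are the distances? The optimised structures have lengths of 1.34 Å for H9-O7 and 1.29 Å for H9-C9 and 2.56 Å for C4-Se2 at the transition state of the trifluoromethyl member and lengths of 1.33 Å for H9-O7 and 1.30 Å for H9-C9 and 2.55 Å for C4-Se2 at the transition state of the fluoro member. Beside them stand lengths of 1.33 Å for H9-O7 and 1.30 Å for H9-C9 and 2.55 Å for C4-Se2 at the transition state of the chloro member and lengths of 1.32 Å for H9-O7 and 1.30 Å for H9-C9 and 2.54 Å for C4-Se2 at the transition state of the methyl member.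

How far has each bond come in bond order? Take the trifluoromethyl member bond by bond: H9-O7 stands at 43% of its change in bond order at the transition state of the trifluoromethyl member, H9-C9 stands at 45% of its change in bond order and C4-Se2 stands at 52% of its change in bond order. At the transition state of the trifluoromethyl member, H9-C9 and H9-O7 are about equally far along. Turn to the methyl member: H9-O7 stands at 45% of its change in bond order at the transition state of the methyl member, H9-C9 stands at 47% of its change in bond order and C4-Se2 stands at 51% of its change in bond order. H9-C9 and H9-O7 are about equally far along at the transition state of the methyl member, and at the transition state of the methyl member, C4-Se2 and H9-C9 are about equally far along. For the two halogen members, on average the three forming and breaking bonds stand at 48% of their change in bond order at the transition state of the fluoro member, and on average the three forming and breaking bonds stand at 47% of their change in bond order at the transition state of the chloro member.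

How evenly do the bonds change across the series? The computed structures have a synchronicity of 0.94 at the transition state of the trifluoromethyl member and a synchronicity of 0.96 at the transition state of the fluoro member. The last pair is a synchronicity of 0.95 at the transition state of the chloro member and a synchronicity of 0.96 at the transition state of the methyl member.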